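The question is what barrier the step `C[N-:9][N+:8]#[C:1]C(F)(F)F.CO[C:4]#[CH:5]>>CO[c:4]1[n:9](C)[n:8][c:1](C(F)(F)F)[cH:5]1` has in two kinds of calculation, and where that step stands among the steps of its class. The reactant `C[N-:9][N+:8]#[C:1]C(F)(F)F` carries a methyl group on N9, the atom with the formal negative charge, and a trifluoromethyl group on C1; N8, which stands between these two atoms, bears the formal positive charge and a triple bond to C1. The reactant `[CH:5]#[C:4]OC` carries a methoxy group on C4 and a hydrogen on C5, the two carbons of its triple bond. The step drawn here, read from left to right, is a 1,3-dipolar cycloaddition of a nitrile imine to an alkyne. Two bonds form: C1-C5 forms between the carbon with the trifluoromethyl group and the carbon with the hydrogen, and N9-C4 forms between the nitrogen with the methyl group and the carbon with the methoxy group. At the saddle point the reacting atoms make up a ring of five atoms. The product is a neutral five-membered ring of N9, N8, C1, C5 and C4, in which the drawn triple bonds C1-N8 and C5-C4 stand as ring bonds and each reacting atom keeps its group. Geometries from B3LYP-D3(BJ)/def2-SVP; on them electronic energies in the gas phase, barriers from the separated molecules. This step's barrier is 8.8 kcal/mol at B3LYP/def2-SVP and 3.8 kcal/mol at B3LYP-D3(BJ)/def2-SVP: it moves by -5.0 kcal/mol. Over 112 steps of the class, computed alike, that change has a median of -6.0 kcal/mol; its middle eight tenths run from -7.6 kcal/mol to -4.8 kcal/mol: this step lies inside that span. The barrier at B3LYP-D3(BJ)/def2-SVP of a next step computed alike is estimated by its barrier at B3LYP/def2-SVP with the class's median added, give or take 1.6 kcal/mol: of the steps counted, eight of ten or more bear that out. With nothing added this step's barriers at B3LYP/def2-SVP and at B3LYP-D3(BJ)/def2-SVP lie 5.0 kcal/mol apart; the sum with the median, 2.8 kcal/mol, is 1.0 kcal/mol off, within the allowance. This step is itself among the 112 steps counted.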